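On seeing `C=[C:5]=[C:2](N)[C:6](C)(O)[OH:3]` beside `C=[C:5]([OH:3])/[C:2](N)=[C:6](\C)O`, the forecaster thought of a hydroxyl group handed over within one molecule. The drawn structures show what must change. O3 is bonded to C6 in the reactant and to C5 in the product, so C6-O3 breaks and C5-O3 forms. C2 stands between C5 and C6 and carries the amino group. C2-C5 drops to a single bond, and C2-C6 rises to a double bond. C6 keeps its methyl group and its second hydroxyl group on both sides. The four reacting atoms C5, C2, C6 and O3 close a ring at the saddle point.

The forecaster reasoned that a purely covalent bridge in a ring of this size would be electronically awkward. It therefore expected a transition state of ionic character. The forecaster pictured the bond from C6 to the oxygen as already loosened, and it thought that the second hydroxyl group would support a cationic centre at C6. The forecaster argued that the amino group on C2 would feed electron density into the three-carbon unit. The migrating oxygen was expected to behave like a hydroxide bridging the two ends of that unit. The forecaster held that this support should bring the barrier below what an unassisted shift of this kind would cost, while it thought that the ring and the twisting of the allene would keep a price on it. The forecaster judged that the conjugated product should be the more stable side, which it thought would push the transition state toward the reactant. It reasoned that the ionic character would make both carbon-oxygen distances long and alike. The forecaster concluded that the transition state would be central, and it expected the breaking bond to be the shorter of the two.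

The geometry comes before the energies. The saddle point shows 1.98 Å for C5-O3 and 2.03 Å for C6-O3 at the transition state. For what follows, by bond order is meant the Wiberg bond order in the IAO basis, by charge the IAO charge, at B3LYP-D3(BJ)/def2-SVP on the data set's geometries. The calculation gives C5-O3 with a bond order of 0.40 at the transition state and C6-O3 with a bond order of 0.38. On how far each has come: C5-O3 has made 38% of its change in bond order, and C6-O3 has made 61% of its change in bond order. For the pair, on average the two forming and breaking bonds stand at 49% of their change in bond order. The carbon skeleton shows C2-C5 with a bond order of 1.53 and C2-C6 with a bond order of 1.12. The charges from the calculation are -0.67 e on O3, 0.40 e on C6 and 0.16 e on C5.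

The question of height needs a convention: energies are given in electronic energy at B3LYP-D3/TZVP in the gas phase, unless something else is named, and a barrier is counted from the reactant as the data set optimised it on its own. The energies are the RGD1 data set's own, at B3LYP-D3/TZVP; the set assigned the saddle point to this reaction with a trained classifier and reports no path followed from it at a DFT level; bond orders and charges are ours, at B3LYP-D3(BJ)/def2-SVP on the data set's geometries. The calculation gives a 52.4 kcal/mol barrier in electronic energy at B3LYP-D3/TZVP in the gas phase (above the reactant as the data set optimised it on its own). Between the two sides it gives a reaction energy of -11.9 kcal/mol in electronic energy at B3LYP-D3/TZVP in the gas phase (between the molecules of the two sides, each as the data set optimised it on its own). The back reaction faces a reverse barrier of 64.3 kcal/mol in electronic energy at B3LYP-D3/TZVP in the gas phase (above the product as the data set optimised it on its own).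

The verdicts are taken item by item. On the height: the blind forecast of 33.0 kcal/mol for the barrier in electronic energy at B3LYP-D3/TZVP in the gas phase (above the reactant as the data set optimised it on its own) came out 19.4 kcal/mol too low. On the place of the saddle point between the two sides: the blind forecast that the transition state would be central holds: the transition state is central. On the forming bond: the blind forecast of 2.05 Å for C5-O3 at the transition state came out 0.07 Å too long, which counts as a hit. On the breaking bond: the forecast of 1.95 Å for C6-O3 came out 0.08 Å too short, which counts as a hit.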